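Look at the reactant `C[CH:6](O)C[CH:4]1C[O:3]1` beside the product `C[C:6]1(O)C[CH:4]1C[OH:3]` and ask what a forecaster would think first, with nothing but these two drawings to go on. The forecaster pictured one cyclic event among only four atoms, C6, H6, O3 and C4. It reasoned that so small a ring of reacting atoms should give none of the ease that a six-atom arrangement would offer.

What can you read off the drawings yourself? In the reactant O3 sits in a three-membered ring with C4 and a methylene carbon, and C6 carries a methyl group, a hydroxyl group and H6. In the product C6 and C4 share a three-membered carbon ring, and O3 carries the former H6 as a hydroxyl group. Four bonds change. C4-C6 forms and O3-H6 forms. C6-H6 breaks and C4-O3 breaks.

Now the reasoning toward the barrier. The forecaster thought that the hydroxyl and methyl groups on C6 should help the hydrogen to leave that carbon. It argued that the ring opened and the ring closed would about cancel in energy, so that the product should offer hardly any pull. The forecaster expected the hydrogen to have to move between two atoms that could not come close comfortably. It also expected the carbon-carbon bond to form while C4 was still bound to oxygen, which should cost angular distortion. The forecaster concluded that the barrier should be high for a step of one molecule.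

And the hydrogen? The forecaster expected it to lie roughly between carbon and oxygen at the saddle point. It guessed that the hydrogen would be somewhat further detached from carbon than attached to oxygen, because it thought that the carbon-hydrogen bond would have to stretch before oxygen could engage it. With the two sides judged to be balanced, the forecaster expected a transition state of central character.

What does the calculation give for the geometry? The saddle point shows lengths of 1.92 Å for C4-C6 and 1.62 Å for O3-H6 and 1.20 Å for C6-H6 and 2.29 Å for C4-O3 at the transition state. To say how far each bond has changed you need a convention: the bond orders are of Wiberg's kind, in the IAO basis and the charges are IAO charges, at B3LYP-D3(BJ)/def2-SVP on the data set's geometries. For the bond from C4 to the ring oxygen, C4-O3 has made 78% of its change in bond order at the transition state. For the new carbon-carbon bond, C4-C6 has made 35% of its change in bond order. The guess that this bond would form while C4 was still bound to oxygen does not hold: the breaking of C4-O3 runs well ahead. For the two bonds of the hydrogen, C6-H6 has made 31% of its change in bond order, and O3-H6 has made 22% of its change in bond order. Across the set, on average the four forming and breaking bonds stand at 42% of their change in bond order. Where does the charge sit? The calculation gives -0.67 e on O3 and 0.23 e on H6.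

How high is the climb? A word on the convention comes before any energy: barriers are counted from the reactant as the data set optimised it on its own; unless something else is named they are given in electronic energy, in the gas phase, at B3LYP-D3/TZVP. Bond orders and charges are ours, at B3LYP-D3(BJ)/def2-SVP on the geometries of the RGD1 data set; the energies are that set's own, at B3LYP-D3/TZVP; the set assigned the saddle point to this reaction with a trained classifier, and it reports no path followed from it at a DFT level. The calculation gives a barrier in electronic energy at B3LYP-D3/TZVP in the gas phase (above the reactant as the data set optimised it on its own) that comes to 70.1 kcal/mol. For the balance of the two sides it gives a reaction energy of -1.8 kcal/mol in electronic energy at B3LYP-D3/TZVP in the gas phase (between the molecules of the two sides, each as the data set optimised it on its own). For the way back it gives a reverse barrier of 72.0 kcal/mol in electronic energy at B3LYP-D3/TZVP in the gas phase (above the product as the data set optimised it on its own).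

Now go through the items one by one. On the barrier: the blind forecast of 62.0 kcal/mol for the barrier in electronic energy at B3LYP-D3/TZVP in the gas phase (above the reactant as the data set optimised it on its own) was 8.1 kcal/mol too low. On the bond of the hydrogen to oxygen: the blind forecast of 1.28 Å for O3-H6 at the transition state was 0.34 Å too short. On the bond of the hydrogen to carbon: the forecast of 1.36 Å for C6-H6 was 0.16 Å too long. On the character of the saddle point: the blind forecast that the transition state would be central holds: the saddle point is central.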